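The ring of `C[n:9]1[n:5][n:7][c:8](-c2ccccc2-c2cccc(F)c2)[n:2]1` is a five-membered ring of four nitrogen atoms and one carbon atom. A methyl group sits on N9, the ring nitrogen between N5 and N2. C8, the only ring carbon, lies between N7 and N2 and carries a phenyl ring, and that phenyl ring bears a second phenyl ring, with a fluorine atom meta to the link, on the carbon next to the point of attachment. N5 and N7 are neighbours in the ring, and N2 stands between the two substituted atoms, N9 and C8. The step as drawn is `C[n:9]1[n:5][n:7][c:8](-c2ccccc2-c2cccc(F)c2)[n:2]1>>C[N-:9][N+:2]#[C:8]c1ccccc1-c1cccc(F)c1.[N:5]#[N:7]`. The step drawn here, read from left to right, is a loss of dinitrogen from a 2,5-disubstituted tetrazole to a nitrile imine. Two ring bonds break as drawn, C8-N7 and N9-N5. N5 and N7 leave the ring as `[N:5]#[N:7]`, with N5-N7 drawn as a triple bond. The other fragment is `C[N-:9][N+:2]#[C:8]c1ccccc1-c1cccc(F)c1`: N2 stays bonded to both N9 and C8, C8-N2 is drawn as a triple bond, N2 bears a formal positive charge and N9 a formal negative charge. The methyl group stays on N9 and the aryl group stays on C8.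

Three things remain open from the drawing alone: the position of the transition state on the path, its height, and the progress of the bond changes there. Barriers are counted from the minimum at the reactant end of the path; unless something else is named they are given in electronic energy, in the gas phase, at B3LYP-D3(BJ)/def2-SVP. Bond orders are Wiberg bond orders in the IAO basis.

Along the path the bonds to watch are the two ring bonds that break, C8-N7 and N9-N5. In the calculation, at 50% of the stretch of the path in which the bonds change the electronic energy at B3LYP-D3(BJ)/def2-SVP in the gas phase is 41.3 kcal/mol above the minimum at the reactant end of the path, with C8-N7 at 1.72 Å (bond order 0.64), N9-N5 at 2.10 Å (0.40). Where does the transition state lie? The transition state lies at 55% of the stretch of the path in which the bonds change. How high does it stand? The calculation gives a barrier in electronic energy above the minimum at the reactant end of the path at B3LYP-D3(BJ)/def2-SVP in the gas phase that comes to 41.9 kcal/mol. Beside it stands a barrier in electronic energy above the minimum at the reactant end of the path at ωB97M-V/def2-TZVP//B3LYP-D3(BJ)/def2-SVP in the gas phase that comes to 50.5 kcal/mol. How far have the bond changes come at the transition state? Judged by how far the bond changes have come at the transition state, 68% on average (under 40% early, over 60% late), the transition state is late; the per cent of the stretch says where it lies on the way, which is another measure. The path runs in one stage.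

The atoms to follow from here are N5 and N7 on the one side and N9, N2 and C8 on the other. For C8-N7 and N9-N5 again, at 98% of the stretch of the path in which the bonds change the electronic energy at B3LYP-D3(BJ)/def2-SVP in the gas phase is 28.9 kcal/mol above the minimum at the reactant end of the path, with C8-N7 at 2.40 Å (bond order 0.08), N9-N5 at 2.54 Å (0.08). At 98% of that stretch the path is not yet at its end: the energy there lies 8.0 kcal/mol above the minimum at the product end of the path. Overall, the step shows a reaction energy in electronic energy between the minima at the two ends of the path at B3LYP-D3(BJ)/def2-SVP in the gas phase that comes to 20.9 kcal/mol.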